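Two bonds have to be made in `C/[N:8]=[N+:6](\C)[N-:3]C.C[C:5]#[CH:2]>>C[N:8]1[N:6](C)[N:3](C)[C:5](C)=[CH:2]1`: N8-C2 and N3-C5. Nothing has to be broken outright, and no atom leaves. The other changes lie in bonds that stay in place. N8-N6 drops to a single bond. C2-C5 drops to a double bond. N6-N3 is drawn as a single bond on both sides of the arrow.

Take the nitrogen chain, `C/[N:8]=[N+:6](\C)[N-:3]C`, three nitrogens in the row N8, N6, N3, each carrying a methyl group. N8 is the end joined to N6 by the double bond. N6 in the middle bears the formal positive charge, and N3 at the other end bears the formal negative charge. The alkyne, `[CH:2]#[C:5]C`, is terminal: C2 carries the hydrogen and C5 carries a methyl group. The chain has two ends and the triple bond has two carbons, so each end has a carbon to bond to. As drawn, N8 is bonded to C2, the carbon with the hydrogen, and N3 is bonded to C5, the carbon with the methyl group. The product, `C[C:5]1=[CH:2][N:8](C)[N:6](C)[N:3]1C`, is a five-membered ring of N8, N6, N3, C5 and C2, with its one double bond between C5 and C2. All four methyl groups stay where they were, and the formal charges on N6 and N3 are gone.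

At the saddle point the reacting atoms form a ring of five atoms. How high is that saddle point?

Each number in a solvent rests on single points at the gas-phase geometries, in electronic energy at B3LYP-D3(BJ)/def2-SVP, and is set against the gas phase; the barrier is counted from the complex of the two partners; up to 0.5 kcal/mol counts as about the same. For this ring closure the calculation finds a barrier of 22.6 kcal/mol in the gas phase. In the conductor-like model acetonitrile raises the barrier by 2.0 kcal/mol and toluene raises it by 1.1 kcal/mol. In SMD acetonitrile raises the barrier by 1.7 kcal/mol and toluene raises it by 0.5 kcal/mol: the second counts as about the same as in the gas phase. Between the conductor-like model and SMD the barrier differs most for toluene: by 0.6 kcal/mol, SMD's being the lower. By charge is meant the IAO charge. The labelled atoms are the nitrogens N8, N6 and N3 of the chain and the carbons C2 and C5 of the alkyne, and at them N8-C2 and N3-C5 form, N8-N6 drops to a single bond and C2-C5 drops to a double bond. At the transition state the labelled atoms bear 0.24 e less charge, signs aside, than at the reactant end of the path. In every 100 steps computed alike whose labelled atoms bear over 0.10 e less charge, signs aside, at the transition state, acetonitrile in the conductor-like model lowers the barrier in 30, raises it in 35 and leaves it about the same in 35: this step belongs to the 35 with the higher barrier; in SMD acetonitrile raises this step's barrier.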